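Could you take me along the path of this ring closure, `C[C:1](=[CH2:4])[N-:8][N+:5]#[C:9]c1ccc([N+](=O)[O-])cc1>>C[C:1]1=[N:8][N:5]=[C:9](c2ccc([N+](=O)[O-])cc2)[CH2:4]1`, and show me where its top lies?

Gladly, and we start at the reactant end, with every bond as drawn on the left. Read the chain from its methylene end. C4 is the methylene carbon, joined by a double bond to C1. C1 also carries a methyl group and is joined by a single bond to N8. N8 bears a formal negative charge and is joined to N5, which bears a formal positive charge. N5 is joined by a triple bond to C9, and C9 carries a phenyl ring with a nitro group on the position across from C9. So the open chain runs C4, C1, N8, N5, C9, and its two ends are C4 and C9.

The step drawn here, read from left to right, is a 1,5-electrocyclisation of an N-vinyl nitrile imine.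

Now compare the right-hand side. The product is a five-membered ring. There C9-C4 forms, the one new bond in the drawing. N8-C1 rises to a double bond, and C1-C4 drops to a single bond. C9-N5 drops from a triple bond to a double bond. N8-N5 is drawn single on both sides, and N8 and N5 carry no formal charge on the right.

We need two conventions for the walk. What follows is electronic energy at B3LYP-D3(BJ)/def2-SVP in the gas phase wherever nothing else is named, with each barrier counted from the minimum at the reactant end of the path. Also, bond orders are Wiberg bond orders in the IAO basis.

Take the pair C9 and C4, the atoms of the new bond. At 2% of the stretch of the path in which the bonds change the electronic energy at B3LYP-D3(BJ)/def2-SVP in the gas phase is 13.9 kcal/mol above the minimum at the reactant end of the path, with C9-C4 at 2.70 Å (bond order 0.11).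

How high is the top of the climb? The climb comes out as an 18.0 kcal/mol barrier at B3LYP-D3(BJ)/def2-SVP in the gas phase, in electronic energy, above the minimum at the reactant end of the path. Beside it stands a 13.8 kcal/mol barrier at ωB97M-V/def2-TZVP//B3LYP-D3(BJ)/def2-SVP in the gas phase, in electronic energy, above the minimum at the reactant end of the path.

Where does the transition state lie? The transition state comes at 31% of the stretch of the path in which the bonds change.

How far has the bond change come at that point? Judged by how far the bond change has come at the transition state, 27% (under 40% early, over 60% late), the transition state is early; the per cent of the stretch says where it lies on the way, which is another measure.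

And where on the stretch is C9-C4 half changed? C9-C4 is half changed at 48% of the stretch of the path in which the bonds change.

Along the path the bonds change in one stage.

Past the transition state, return to C9 and C4. At 99% of the stretch of the path in which the bonds change the electronic energy at B3LYP-D3(BJ)/def2-SVP in the gas phase is 23.3 kcal/mol below the minimum at the reactant end of the path, with C9-C4 at 1.66 Å (bond order 0.96).

The path goes on beyond the point at 99% of that stretch: the energy there is still 16.9 kcal/mol above the minimum at the product end of the path. For the whole step the calculation finds a -40.2 kcal/mol reaction energy at B3LYP-D3(BJ)/def2-SVP in the gas phase, in electronic energy, between the minima at the two ends of the path. This step's reaction energy is better taken from ωB97M-V/def2-TZVP, which on the same geometries gives -52.7 kcal/mol.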